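What lay before the forecaster were two drawn molecules, the list of bonds that change, and the method to be used; what it did not have was any geometry, any energy, or any number from the calculation itself. The drawn reaction is `COC(=O)[C:1](C#N)=[N+:4]=[N-:9].CC[C:3]#[CH:5]>>CC[C:3]1=[CH:5][C@@:1](C#N)(C(=O)OC)[N:4]=[N:9]1`. To fix the names, partner A is `COC(=O)[C:1](C#N)=[N+:4]=[N-:9]`, which bears C1, N4 and N9, and partner B is `[CH:5]#[C:3]CC`, which bears C3 and C5. In partner A the carbon C1 carries an ester group and a cyano group and is joined to N4, which in turn is joined to the terminal nitrogen N9. In partner B the carbon C3 bears the ethyl group, while C5 is the terminal carbon with one hydrogen. The drawn product is a five-membered ring that contains two adjacent nitrogen atoms. To reach it, C1-C5 forms and N9-C3 forms, and no bond of the drawn structures is lost outright.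

From these structures the forecaster reasoned that the two groups on C1 should draw electron density away from partner A. It reasoned that the empty frontier orbital of this partner should lie low and should be concentrated at C1. The alkyne was thought to be the richer partner in electrons, with the larger filled-orbital coefficient expected at the terminal carbon. The forecaster concluded that the dominant interaction would pair the terminal carbon with the diazo carbon, so that the carbon-carbon contact should be much more developed at the saddle point than the nitrogen-carbon contact. The nitrogen end was expected only to start leaning toward the internal carbon, and the forecaster argued that the ethyl group there would make the approach harder. The forecaster reasoned that the conversion of two pi bonds into two sigma bonds should release much energy, so that the saddle point should come early and both partners should still be close to their own shapes. A well-matched pair of partners was expected to give a moderate barrier above the encounter complex.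

The optimised saddle point has its reacting atoms in a ring of five atoms. At the carbon end it shows C1-C5 at 2.23 Å at the transition state. The forecast of 2.20 Å for C1-C5 was 0.03 Å too short, which counts as a hit. At the nitrogen end the same structure has N9-C3 at 2.17 Å. On this second distance, the forecast of 2.80 Å for N9-C3 was 0.63 Å too long.

How much bonding these distances carry is a matter of bond orders, and here by bond order is meant the Wiberg bond order in the IAO basis, by charge the IAO charge, at B3LYP-D3(BJ)/def2-SVP. By that count, the bond order of C1-C5 at the transition state, 0.29, and that of N9-C3, 0.31, are about the same. The forecast that the carbon-carbon contact would be much more developed than the nitrogen-carbon contact does not hold. Set against the product, on average the two forming bonds stand at 30% of their change in bond order at the transition state. As to where the saddle point lies along the path, the blind forecast that the transition state would be early holds: the saddle point is early.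

The energies remain, and a convention is needed for them: barriers are counted from the complex of the two partners; unless something else is named they are given in electronic energy, in the gas phase, at ωB97M-V/def2-TZVP//B3LYP-D3(BJ)/def2-SVP. Some of the cost of reaching the saddle point lies in deforming the two molecules, and the electronic distortion energy of partner B at B3LYP-D3(BJ)/def2-SVP in the gas phase, 9.4 kcal/mol, is smaller than that of partner A, 24.2 kcal/mol. Against these costs stands an electronic interaction energy of -17.3 kcal/mol between the two distorted partners at the transition state at B3LYP-D3(BJ)/def2-SVP in the gas phase. For the climb itself the calculation finds a barrier of 25.3 kcal/mol in electronic energy above the complex of the two partners at ωB97M-V/def2-TZVP//B3LYP-D3(BJ)/def2-SVP in the gas phase. The blind forecast of 15.0 kcal/mol for the barrier in electronic energy above the complex of the two partners at ωB97M-V/def2-TZVP//B3LYP-D3(BJ)/def2-SVP in the gas phase was 10.3 kcal/mol too low.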